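I start at the methoxy group on the aromatic ring and walk toward the metal: `COc1cc(C(C)C)c([C:1](CSc2ccncc2)=[O:4])cc1C.[FeH2:7]<-1<-2(<-[C-]#[O+])<-[P:8](C)(C)CC[NH:3]1CC[P:5]2(C)C>>COc1cc(C(C)C)c([C@@H:1](CSc2ccncc2)[O-:4])cc1C.[FeH+:7]<-1<-2(<-[C-]#[O+])<-[P:8](C)(CC[NH:3]1CC[P:5]2(C)C)C`. Around that ring I read the methoxy group, a methyl group and an isopropyl group, and the ketone carbon C1 sits on the ring beside the isopropyl group. C1 holds O4 and a methylene group, and that methylene leads through sulfur to a pyridine ring. The two molecules make up one complex at the start. In the drawing an arrow marks a bond for which the ligand gives both electrons. Now I reach the metal. In the starting complex Fe7 holds carbon monoxide and an amine pincer with two dimethylphosphino arms. Two hydrides, H7a and H7b, also sit on Fe7, and N3 keeps its proton H3. The step is the shift of a hydride from a pincer complex of iron to a carbonyl group, as far as the ion pair. In the drawing C1-H7b forms, and Fe7-H7b breaks. The source of energies and coordinates is a neural network potential named OrbMol v2. All three points were computed with paired spins, as a singlet.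

The forecaster saw the drawing, the kind of step, the method and a note on the starting form, and no number. The forecaster took iron as a neutral low-spin centre with its two hydrides opposite each other, each facing a strong donor, which made H7b unusually rich in electrons. It reasoned that the phosphino arms and the amine added to that push, and that the single carbon monoxide only partly offset it. H3 was expected to reach O4 already in the starting form and to tighten its hold as charge gathered on oxygen, and this contact was counted as the main support of the saddle point and of the pair. The ortho isopropyl group was taken to turn the aryl ring away from the carbonyl, which cost little electronically but brought crowding against the phosphorus methyl groups, while the methoxy group slightly deactivated the ketone and the sulfur and pyridine arm helped the alkoxide. Charge separation in the gas phase looked costly, yet the forecaster judged that the tight pair, with cationic iron beside the alkoxide, won most of it back. The saddle point was pictured as a little early, with Fe7-H7b stretched only modestly and C1-H7b still long.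

How far has H7b travelled between Fe7 and C1? C1-H7b is 1.63 Å at the saddle, and at the transition state Fe7-H7b stands at 1.68 Å. For C1-H7b at the saddle point the guess came to 1.70 Å, 0.07 Å too long. The forecast of 1.65 Å for Fe7-H7b at the transition state lay 0.03 Å too short. What holds O4 at that moment? At the saddle point O4···H3 reads 1.74 Å, and N3-H3 stands at 1.03 Å at the saddle. At the transition state O4-C1 is 1.25 Å. I check the iron core too. Fe7-H7a is 1.53 Å in the transition structure, and Fe7-N3 measures 2.07 Å at the transition state. At the saddle point Fe7-P8 measures 2.18 Å, and at the transition state Fe7-P5 measures 2.20 Å. No bond lengths are given for the start and the end, as too few were checked. The step ends at an ion pair, in which O4 is held by H3 on N3. At the end H7b still bridges to Fe7, though the drawing shows no bond.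

I move on to the energies. OrbMol v2 imitates ωB97M-V/def2-TZVPD, and a small network trained at that level on like steps corrected its electronic energies. Electronic energies hold no zero-point energy, and a hydrogen moves in this step. Gas-phase electronic energy is meant, counted from the starting form. The path climbs to a saddle point 7.3 kcal/mol above the start. The start is one located arrangement of the partners, in one conformer, which need not be the lowest. The guess for the barrier, 9.0 kcal/mol, turned out 1.7 kcal/mol too high. The end lies 1.2 kcal/mol above the start, which leaves an activation barrier of 6.1 kcal/mol for the way back. For end minus start the forecast was 2.0 kcal/mol, 0.8 kcal/mol too high.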